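Look at the board, at the step as drawn: `CC[C:1]#[N+:5][CH2-:3].Fc1cc(F)cc([C:7]#[N:2])c1>>CC[C:1]1=[N:5][CH2:3][N:2]=[C:7]1c1cc(F)cc(F)c1`. What sits on the reacting atoms? You find an ethyl group on C1, two hydrogens on C3, and on C7 a benzene ring with two fluorine atoms, both meta to the ring carbon that bears C7; N2 carries no group at all. The step drawn here, read from left to right, is a 1,3-dipolar cycloaddition of a nitrile ylide to a nitrile.

Take the left side one molecule at a time. What does the ylide look like? Its reacting part is a row of three atoms: C1 is triple-bonded to N5, and N5 is singly bonded to C3, with a formal positive charge on N5 and a formal negative charge on C3. And the nitrile? It is uncharged, and C7 is triple-bonded to N2 at the end of the fluorinated ring.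

Now the right side, where you see one molecule, built around a five-membered ring. Walk round it with me: C1, N5, C3, N2, C7, and back to C1. Which bonds are new? Two bonds form: C1-C7 forms between the two former nitrile and ylide carbons, and C3-N2 forms between the methylene carbon and the nitrile nitrogen. Which bonds are gone? No connection of the drawing is lost, but C7-N2 drops to a double bond, and C1 now has a double bond to N5. What about the formal charges? The product carries none.

The comparison is of electronic energies in the gas phase; only the level of the energy changes: the geometries are those of B3LYP-D3(BJ)/def2-SVP; each reaction energy is taken between the separate, relaxed molecules of the two sides. For this step the calculation gives a reaction energy of -64.1 kcal/mol at B3LYP-D3(BJ)/def2-SVP and of -67.2 kcal/mol at ωB97M-V/def2-TZVP; the shift is -3.1 kcal/mol. Over 39 counted steps of this class, the shift has its median at -2.9 kcal/mol; -3.7 kcal/mol to -2.3 kcal/mol holds eight of ten; this step, one of those counted, lies inside that span. On a further step of the class, the class's rule gives its reaction energy at ωB97M-V/def2-TZVP as the one at B3LYP-D3(BJ)/def2-SVP less 2.9 kcal/mol, with a margin of 0.8 kcal/mol, as far as that span reaches from the median; that margin is on the change of level alone. This step by the rule: -64.1 kcal/mol less 2.9 kcal/mol comes to -67.0 kcal/mol; at ωB97M-V/def2-TZVP the calculation gives -67.2 kcal/mol, a gap of 0.2 kcal/mol, inside the margin.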